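Exam question: in the step `CC(C)(C)C[CH2:6][OH:5]>>[H]/[O+:5]=[C-:6]/CC(C)(C)C.[H][H]`, which bonds change at the reacting atoms, how far and in which direction is the barrier of the step corrected, and what margin belongs on a further step of its class? Answer: C6 is a methylene carbon at the end of the chain; it carries H6a, H6b and the hydroxyl oxygen O5, and its remaining bond runs to a second methylene group, which bears a tert-butyl group. In this step, as in every member of its class, a hydrogen-hydrogen bond forms, two carbon-hydrogen bonds break and a carbon-oxygen single bond becomes a double bond; the members are steps that start from one molecule, all from two public data sets and recomputed here. Membership goes by the changing bonds and by which of them share an atom, not by what else the molecule bears; the largest member has 8 non-hydrogen atoms. The reactant is a primary alcohol of six carbon atoms. Both hydrogens leave the same carbon, C6, and join each other as dihydrogen, the second product. H6b-H6a forms. C6-H6b breaks and C6-H6a breaks. C6-O5 rises to a double bond. At the saddle point, H6a, H6b and C6 form a ring of three atoms, and O5 lies outside it. In the organic product C6 bears two substituents, O5 and the methylene group, and a formal negative charge; O5 bears one hydrogen, the double bond to C6 and a formal positive charge. Measured from the minimum at the reactant end of the path, the two barriers share one level, B3LYP-D3(BJ)/def2-SVP in the gas phase, which also gave geometries and harmonic frequencies; in this class one molecule passes through the saddle point. To the electronic barrier is added the change in zero-point energy, the energy that a molecule's vibrations keep even at absolute zero. -6.5 kcal/mol: that is the correction of this step, whose barrier is 85.8 kcal/mol in electronic energy and 79.3 kcal/mol with zero-point energy. Counted over 64 of the class's steps, the correction has a median of -6.6 kcal/mol; the middle four fifths reach from -7.0 kcal/mol to -6.3 kcal/mol; the step told here lies inside that range. On a further step of the class take 6.6 kcal/mol off the electronic barrier and keep a margin of 0.4 kcal/mol: that held in at least four of five counted steps. The rule's answer for this step is 79.2 kcal/mol, the calculated barrier 79.3 kcal/mol; they part by 0.1 kcal/mol: inside the margin.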